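Look at the reactant with me before any energy comes up: `CN(C)[C:4]([O:9][C@H:5](C(N)=O)[CH:1]=[CH2:7])=[CH2:8]`. What sits on the reacting atoms? C4 carries a dimethylamino group, a terminal methylene C8 by a double bond, and the oxygen O9. That oxygen is bound to C5, a stereocentre that also bears a primary amide group and the vinyl group made of C1 and C7. Count along the chain with your finger: C8, C4, O9, C5, C1, C7. Six atoms, with a double bond at each end and a single carbon-oxygen bond in the middle.

Now the product, `CN(C)[C:4](=[O:9])[CH2:8][CH2:7]/[CH:1]=[CH:5]\C(N)=O`. Which bonds must change? C8-C7 forms, and O9-C5 breaks. C4-O9 rises to a double bond, and you now read an amide carbonyl at C4. C5-C1 rises to a double bond as well, placed next to the primary amide. C8-C4 drops to a single bond, and C1-C7 drops to a single bond. In the calculation the reacting atoms form a ring of six atoms at the saddle point, in a chair shape, with the primary amide's carbonyl group s-cis to the forming C5-C1 double bond.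

Here is the convention you need before any energy: the level is B3LYP-D3(BJ)/def2-SVP in the gas phase and the energies are given in electronic energy, unless something else is named; a barrier is counted from the reactant at its lowest located minimum. The saddle point and the minima on both sides were optimised at that level, and every other level is a single point on those geometries.

Two questions stay open, then. How high is the barrier of this step at each of the other levels? And by how much does each differ from the value at the geometry's own level?

Take the barriers in turn, beginning with the geometry's own level, where the step has a barrier of 20.8 kcal/mol in electronic energy above the reactant at its lowest located minimum at B3LYP-D3(BJ)/def2-SVP in the gas phase. What comes with the other basis set under the same functional? On the same geometries the step has a barrier of 20.2 kcal/mol in electronic energy above the reactant at its lowest located minimum at B3LYP-D3(BJ)/6-31G(d)//B3LYP-D3(BJ)/def2-SVP in the gas phase. Next in the row you find a barrier of 27.2 kcal/mol in electronic energy above the reactant at its lowest located minimum at M06-2X/6-31G(d)//B3LYP-D3(BJ)/def2-SVP in the gas phase. The fourth entry is a barrier of 27.2 kcal/mol in electronic energy above the reactant at its lowest located minimum at ωB97X-D/def2-SVP//B3LYP-D3(BJ)/def2-SVP in the gas phase. The final one is a barrier of 28.2 kcal/mol in electronic energy above the reactant at its lowest located minimum at ωB97X-D/def2-TZVP//B3LYP-D3(BJ)/def2-SVP in the gas phase.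

What about the reaction energy? For the geometry's own level the computed value is a -38.9 kcal/mol reaction energy in electronic energy between the separate, relaxed molecules of the two sides at B3LYP-D3(BJ)/def2-SVP in the gas phase. With the other basis set it is a -39.5 kcal/mol reaction energy in electronic energy between the separate, relaxed molecules of the two sides at B3LYP-D3(BJ)/6-31G(d)//B3LYP-D3(BJ)/def2-SVP in the gas phase. Then you have a -36.7 kcal/mol reaction energy in electronic energy between the separate, relaxed molecules of the two sides at M06-2X/6-31G(d)//B3LYP-D3(BJ)/def2-SVP in the gas phase. After it stands a -40.6 kcal/mol reaction energy in electronic energy between the separate, relaxed molecules of the two sides at ωB97X-D/def2-SVP//B3LYP-D3(BJ)/def2-SVP in the gas phase. The row closes with a -38.8 kcal/mol reaction energy in electronic energy between the separate, relaxed molecules of the two sides at ωB97X-D/def2-TZVP//B3LYP-D3(BJ)/def2-SVP in the gas phase.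

Now the shifts of the barrier, in the same order of levels. Set against B3LYP-D3(BJ)/def2-SVP, B3LYP-D3(BJ)/6-31G(d)//B3LYP-D3(BJ)/def2-SVP moves the barrier, counted from the reactant at its lowest located minimum, by 0.6 kcal/mol, which counts as about the same, both in electronic energy in the gas phase. Set against B3LYP-D3(BJ)/def2-SVP, M06-2X/6-31G(d)//B3LYP-D3(BJ)/def2-SVP raises the barrier, counted from the reactant at its lowest located minimum, by 6.4 kcal/mol, both in electronic energy in the gas phase. Set against B3LYP-D3(BJ)/def2-SVP, ωB97X-D/def2-SVP//B3LYP-D3(BJ)/def2-SVP raises the barrier, counted from the reactant at its lowest located minimum, by 6.4 kcal/mol, both in electronic energy in the gas phase. Set against B3LYP-D3(BJ)/def2-SVP, ωB97X-D/def2-TZVP//B3LYP-D3(BJ)/def2-SVP raises the barrier, counted from the reactant at its lowest located minimum, by 7.4 kcal/mol, both in electronic energy in the gas phase.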